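The structures as drawn set the question. In the trifluoromethyl member, `C[C:5](C(F)(F)F)=[CH2:2]`, C5 carries a methyl group and a trifluoromethyl group and is doubly bonded to the methylene carbon C2. The peroxyacid `CC(C)[C:4](=[O:9])[O:8][OH:1]` has O1 bonded to O8 and to H1, with O8 on the carbonyl carbon C4 and O9 as the carbonyl oxygen. The whole step is drawn as `C[C:5](C(F)(F)F)=[CH2:2].CC(C)[C:4](=[O:9])[O:8][OH:1]>>C[C@:5]1(C(F)(F)F)[CH2:2][O:1]1.CC(C)[C:4]([OH:9])=[O:8]`. The bonds C2-O1, C5-O1 and H1-O9 form, while O1-O8 and O1-H1 break. The methyl member, `C[C:5](C)=[CH2:2]`, differs in one place: a methyl group stands on C5 where the other member has the trifluoromethyl group. The varied group sits directly on a reacting atom, one that gains a bond to O1.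

The forecaster reasoned that the peroxyacid would act as the electrophile and that the barrier would track the electron density of the double bond. It reasoned that the two methyl groups of the one member would donate into that double bond. The forecaster argued that the trifluoromethyl group would pull electron density away from it and weaken the attack on oxygen. The forecaster expected the methyl member to have the lower barrier. The forecaster judged the effect to be inductive and expected a gap of the size such an effect would bring.

The level is ωB97M-V/def2-TZVP//B3LYP-D3(BJ)/def2-SVP in the gas phase, the energies are given in electronic energy and a barrier is counted from the separated molecules, unless something else is named. On the ordering of the two members, the blind forecast that the methyl member would have the lower barrier holds: the barrier in electronic energy above the separated molecules at ωB97M-V/def2-TZVP//B3LYP-D3(BJ)/def2-SVP in the gas phase for the methyl member, 21.8 kcal/mol, is lower than that for the trifluoromethyl member, 27.2 kcal/mol. The blind forecast of 4.5 kcal/mol for the gap by which the methyl member would lie below the other, both barriers taken in electronic energy above the separated molecules at ωB97M-V/def2-TZVP//B3LYP-D3(BJ)/def2-SVP in the gas phase, came out 0.9 kcal/mol too small, which counts as a hit. Stated as a plain difference, the barrier in electronic energy above the separated molecules at ωB97M-V/def2-TZVP//B3LYP-D3(BJ)/def2-SVP in the gas phase of the trifluoromethyl member lies 5.4 kcal/mol above that of the methyl member.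

The transition states come next, and for them the bond orders are of Wiberg's kind, in the IAO basis, at B3LYP-D3(BJ)/def2-SVP. The varied group stands on C5. The bond to ask about at the outset is C5-O1, the new bond at that carbon. The share of its change in bond order that C5-O1 has made at the transition state of the trifluoromethyl member, 34%, is larger than that at the transition state of the methyl member, 27%. The next question concerns O1-H1, the bond that ties the migrating hydrogen to the oxygen being transferred. The share of its change in bond order that O1-H1 has made at the transition state of the trifluoromethyl member, 16%, is larger than that at the transition state of the methyl member, 10%. For the remaining bonds and the overall measures, the two members are about the same in the mean share of their change in bond order that the several forming and breaking bonds have made, the share of its change in bond order that C2-O1 has made, the share of its change in bond order that H1-O9 has made, the share of its change in bond order that O1-O8 has made and the synchronicity, all at the transition state. As for the position along the path, the transition state is early in both members.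

Each member also has its own ordering of bonds. At the transition state of the trifluoromethyl member, O1-H1 is less advanced than C5-O1, and at the transition state of the trifluoromethyl member, H1-O9 and O1-H1 are about equally far along. At the transition state of the trifluoromethyl member, O1-O8 is further along than O1-H1. Turning to the other member, C5-O1 is further along than O1-H1 at the transition state of the methyl member, and at the transition state of the methyl member, O1-H1 is less advanced than O1-O8.

At the end of the step, with both products formed, the reaction energy in electronic energy between the separate, relaxed molecules of the two sides at ωB97M-V/def2-TZVP//B3LYP-D3(BJ)/def2-SVP in the gas phase for the trifluoromethyl member, -49.3 kcal/mol, is higher than that for the methyl member, -50.7 kcal/mol. A final comparison comes from the method used for the geometries: the barrier in electronic energy above the separated molecules at B3LYP-D3(BJ)/def2-SVP in the gas phase for the methyl member, 10.6 kcal/mol, is lower than that for the trifluoromethyl member, 15.4 kcal/mol.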